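The question is how high the barrier of the step `FC(F)[CH2:3][OH:4].COc1cccc([C:8](C(F)F)=[O:6])c1>>FC(F)[CH:3]=[O:4].COc1cccc([C@@H:8](C(F)F)[OH:6])c1` stands at each level of theory applied to a single set of structures, and by how much each value differs from that of the level that produced those structures.

Two bonds form, H3-C8 and H4-O6, and two break, H3-C3 and O4-H4. H3 therefore passes from C3 of the alcohol to C8 of the carbonyl group, and H4 passes from O4 to O6. As drawn, C3-O4 rises to a double bond and C8-O6 drops to a single bond. C3 keeps its difluoromethyl group and becomes the carbonyl carbon of the new aldehyde. C8 keeps its difluoromethyl group and its methoxy-substituted ring, and it ends up bearing four different groups, drawn with one configuration. The step drawn here, read from left to right, is an uncatalysed transfer of two hydrogens from an alcohol to a carbonyl group.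

The saddle point and the minima on both sides were optimised at B3LYP-D3(BJ)/def2-SVP, and each other level is a single point on those geometries. How high is the barrier at each level? What energy lies between the two sides of the equation? How far does each barrier stand from that of the geometry's own level?

Here, energies are given in electronic energy at B3LYP-D3(BJ)/def2-SVP in the gas phase and a barrier is counted from the separated molecules, unless something else is named. The step starts with a barrier of 23.4 kcal/mol above the separated molecules, in electronic energy at B3LYP-D3(BJ)/def2-SVP in the gas phase. The first single point gives a barrier of 21.3 kcal/mol above the separated molecules, in electronic energy at PBE0-D3(BJ)/def2-SVP//B3LYP-D3(BJ)/def2-SVP in the gas phase. The second single point yields a barrier of 32.8 kcal/mol above the separated molecules, in electronic energy at M06-2X/6-311+G(d,p)//B3LYP-D3(BJ)/def2-SVP in the gas phase. The third assigns the same step a barrier of 32.9 kcal/mol above the separated molecules, in electronic energy at ωB97X-D/6-311+G(d,p)//B3LYP-D3(BJ)/def2-SVP in the gas phase.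

Now the two sides of the equation. For the step as drawn, the calculation finds an 8.5 kcal/mol reaction energy between the separate, relaxed molecules of the two sides, in electronic energy at B3LYP-D3(BJ)/def2-SVP in the gas phase. The first single point assigns it an 8.3 kcal/mol reaction energy between the separate, relaxed molecules of the two sides, in electronic energy at PBE0-D3(BJ)/def2-SVP//B3LYP-D3(BJ)/def2-SVP in the gas phase. The second yields a 7.4 kcal/mol reaction energy between the separate, relaxed molecules of the two sides, in electronic energy at M06-2X/6-311+G(d,p)//B3LYP-D3(BJ)/def2-SVP in the gas phase. The third gives a 7.6 kcal/mol reaction energy between the separate, relaxed molecules of the two sides, in electronic energy at ωB97X-D/6-311+G(d,p)//B3LYP-D3(BJ)/def2-SVP in the gas phase.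

That leaves the distance of each barrier from the one at the geometry's own level. For the first single point, from B3LYP-D3(BJ)/def2-SVP to PBE0-D3(BJ)/def2-SVP//B3LYP-D3(BJ)/def2-SVP the barrier, counted from the separated molecules, falls by 2.1 kcal/mol; both barriers are in electronic energy in the gas phase. For the second, from B3LYP-D3(BJ)/def2-SVP to M06-2X/6-311+G(d,p)//B3LYP-D3(BJ)/def2-SVP the barrier, counted from the separated molecules, rises by 9.4 kcal/mol; both barriers are in electronic energy in the gas phase. For the third, from B3LYP-D3(BJ)/def2-SVP to ωB97X-D/6-311+G(d,p)//B3LYP-D3(BJ)/def2-SVP the barrier, counted from the separated molecules, rises by 9.5 kcal/mol; both barriers are in electronic energy in the gas phase.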